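The forecaster thought at once of a cycloaddition in which a three-atom unit adds across one double bond of a cumulated diene. The drawn structures carry that reading: partner A is `[CH2:3]=[NH+:7][CH2-:1]`, which bears C1, C3 and N7, and partner B is `C=[C-:8][C:9](C)=[NH2+]`, which bears C8 and C9. Two carbon-carbon bonds must form, C9-C1 and C3-C8, and the reacting atoms close a ring of five. In the product `C=[C:8]1[CH2:3][NH:7][CH2:1][C:9]1(C)N`, C9 carries a methyl group and an amino group beside its two ring neighbours, and C8 keeps a double bond to a methylene group outside the ring.

On the two contacts, the forecaster reasoned that C3-C8 joins an open methylene end to the bare central carbon of partner B. It reasoned that bending would cost least at that carbon. The forecaster argued that C9 should become a carbon with four substituents, and that the amino lone pair should make this contact the less attractive one. The distance C3-C8 was therefore expected to be the shorter of the two at the saddle point.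

On the energy, the forecaster judged the unsubstituted three-atom partner to be very reactive. It reasoned that turning two pi bonds into two sigma bonds should release much energy. The climb from the complex was therefore expected to be small. The forecaster thought that the lack of a conjugating acceptor on partner B would keep it from vanishing. The saddle point should, in the forecaster's view, be reached while both new bonds were still long and the ring still open.

Now the calculation. As to the course, the path has a single stage, and the saddle point carries a single imaginary frequency of 343i cm-1. For the geometry the calculation gives lengths of 2.70 Å for C9-C1 and 2.37 Å for C3-C8 at the transition state. At the far end of the path it gives a C9-C1 distance of 1.57 Å at the product end of the path and a C3-C8 distance of 1.52 Å. A word on definitions: by bond order is meant the Wiberg bond order in the IAO basis, by charge the IAO charge, at B3LYP-D3(BJ)/def2-SVP. With these definitions, the bond order of C3-C8 at the transition state, 0.25, is larger than that of C9-C1, 0.17. As a measure of progress, on average the two forming bonds stand at 21% of their change in bond order at the transition state.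

For the energies a convention is needed: energies are given in electronic energy at ωB97M-V/def2-TZVP//B3LYP-D3(BJ)/def2-SVP in the gas phase, unless something else is named, and a barrier is counted from the complex of the two partners. The calculation gives a 10.8 kcal/mol barrier in electronic energy above the complex of the two partners at ωB97M-V/def2-TZVP//B3LYP-D3(BJ)/def2-SVP in the gas phase. For the whole step it gives a reaction energy of -75.7 kcal/mol in electronic energy between the minima at the two ends of the path at ωB97M-V/def2-TZVP//B3LYP-D3(BJ)/def2-SVP in the gas phase.

The verdicts go item by item. On the contact at C9: the blind forecast of 2.55 Å for C9-C1 at the transition state came out 0.15 Å too short, which counts as a hit. On the contact at C8: the forecast of 2.28 Å for C3-C8 came out 0.09 Å too short, which counts as a hit. On the place of the saddle point along the path: the blind forecast that the transition state would be early holds: the saddle point is early. On the height of the climb: the blind forecast of 12.0 kcal/mol for the barrier in electronic energy above the complex of the two partners at ωB97M-V/def2-TZVP//B3LYP-D3(BJ)/def2-SVP in the gas phase came out 1.2 kcal/mol too high, which counts as a hit.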